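`C[C@@H]1CN(C(=O)c2ccc([N+](=O)[O-])o2)CCN1c1ncnc2c1c[c:9]([Cl:1])[c:3](-[c:10]1[c:2]([O:8]C)ccc(Cl)[cH:4]1)[c:7]2[F:5]`

The molecule is built on a quinazoline, a benzene ring fused to a pyrimidine ring. One carbon of the pyrimidine ring carries a piperazine ring through a nitrogen. That piperazine bears a methyl group on a ring carbon at a fixed stereocentre, and its other nitrogen forms an amide with a furan carboxylic acid, the furan ring carrying a nitro group. The benzene ring of the quinazoline is joined through the single bond C10-C3 to a separate benzene ring, which carries a methoxy group and, para to it, a chlorine. The whole reads as follows: `C[C@@H]1CN(C(=O)c2ccc([N+](=O)[O-])o2)CCN1c1ncnc2c1c[c:9]([Cl:1])[c:3](-[c:10]1[c:2]([O:8]C)ccc(Cl)[cH:4]1)[c:7]2[F:5]`.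

The turning unit is the bond C10-C3, and the piperazine arm with its furan lies at the opposite end of the quinazoline. The motion is the passage of two joined aromatic rings through one plane. Next to the axis, C2 bears a methoxy group, C4 bears a hydrogen, C9 bears a chlorine and C7 bears a fluorine. The drawing gives the connections and leaves the path open. How far does the twist travel? Which edge of one ring meets which edge of the other? Which contacts are the tightest in the passage? Does the bond C10-C3 stretch, and does the angle at C3 open? What does the passage cost, and do the two end forms differ in energy?

The three points of the path can now be read in turn. The twist about C10-C3 is about 70° at the outset, 4° at the top and about 65° at the finish. In the flat form C2 lines up with C7, and C4 with C9. The torsion C2-C10-C3-C9 measures -178° at the top. O8···F5 at 2.35 Å is the closest contact on its side at the top. On the opposite edge, H4···Cl1 closes to 2.25 Å at the top. The geometry of the ring junction comes next. At the outset C10-C3 is 1.48 Å, at the top 1.51 Å, at the finish 1.48 Å. At the top the angle C10-C3-C9 comes to 122°; it is 123° at the outset and 123° at the finish.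

The energies follow. Barriers are gas-phase electronic energies above the starting form. The neural network potential OrbMol v2 was trained to reproduce ωB97M-V/def2-TZVPD; only one starting conformer was followed. The climb from the first form to the top takes a 26.2 kcal/mol barrier. The two minima lie 0.2 kcal/mol apart, too little to call one the lower. Only this passage was computed, not the one that brings C2 past C9.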